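Two bonds have to form in `N#CC[N:4]=[N+:6]=[N-:9].c1cc([C:7]#[CH:5])co1>>N#CC[n:4]1[n:6][n:9][c:7](-c2ccoc2)[cH:5]1`: N4-C5 and N9-C7. As drawn, none has to break. N4 is the azide nitrogen that carries the cyanomethyl group, N6 is the central nitrogen, and N9 is the terminal nitrogen. C5 is the alkyne carbon with the hydrogen, and C7 is the alkyne carbon joined to the furan ring. The product `N#CCn1cc(-c2ccoc2)nn1` holds a five-membered ring of three nitrogens and two carbons, with the cyanomethyl group on one nitrogen and the furan ring on one carbon.

As drawn, from left to right, this step is a 1,3-dipolar cycloaddition of an azide to an alkyne.

At which level was the saddle point of this step located? It and the minima on both sides were optimised at B3LYP-D3(BJ)/def2-SVP, and each further level here is a single point on those geometries. Two things are then open. How high does the saddle point stand, and how far does that height differ from one level to the next?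

Take the height at the geometry's own level. What follows is electronic energy at B3LYP-D3(BJ)/def2-SVP in the gas phase, with each barrier counted from the separated molecules, wherever nothing else is named. The step has a barrier of 13.2 kcal/mol above the separated molecules, in electronic energy at B3LYP-D3(BJ)/def2-SVP in the gas phase. Its two sides are separated by a reaction energy that comes to -74.2 kcal/mol between the separate, relaxed molecules of the two sides, in electronic energy at B3LYP-D3(BJ)/def2-SVP in the gas phase.

What does the same saddle point give at M06-2X/6-31G(d), with the geometries left as they are? The step carries a barrier of 17.3 kcal/mol above the separated molecules, in electronic energy at M06-2X/6-31G(d)//B3LYP-D3(BJ)/def2-SVP in the gas phase. Going from B3LYP-D3(BJ)/def2-SVP to M06-2X/6-31G(d)//B3LYP-D3(BJ)/def2-SVP, in electronic energy in the gas phase, raises the barrier, counted from the separated molecules, by 4.1 kcal/mol. And the two sides of the step? They are separated by a reaction energy that comes to -78.8 kcal/mol between the separate, relaxed molecules of the two sides, in electronic energy at M06-2X/6-31G(d)//B3LYP-D3(BJ)/def2-SVP in the gas phase.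

One level remains, again as a single point on the same structures. What does it give for the saddle point? The step carries a barrier of 21.4 kcal/mol above the separated molecules, in electronic energy at ωB97X-D/def2-TZVP//B3LYP-D3(BJ)/def2-SVP in the gas phase. Going from B3LYP-D3(BJ)/def2-SVP to ωB97X-D/def2-TZVP//B3LYP-D3(BJ)/def2-SVP, in electronic energy in the gas phase, raises the barrier, counted from the separated molecules, by 8.2 kcal/mol. For the two sides, the calculation arrives at a reaction energy that comes to -72.9 kcal/mol between the separate, relaxed molecules of the two sides, in electronic energy at ωB97X-D/def2-TZVP//B3LYP-D3(BJ)/def2-SVP in the gas phase.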